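What sits at the reacting atoms of these two molecules, and which bonds change between them?

Read it off the drawing, beginning with the groups on those atoms: `[CH:9]#[N+:1][NH-:8].C[Si](C)(C)C[C:4]#[CH:6]>>C[Si](C)(C)C[c:4]1[nH:8][n:1][cH:9][cH:6]1`.

As drawn, from left to right, this step is a 1,3-dipolar cycloaddition of a nitrile imine to an alkyne.

In the nitrile imine, C9 carries one hydrogen and is triple-bonded to N1, which bears the formal positive charge. N8, bonded to N1, carries one hydrogen and the formal negative charge. The two ends of the alkyne differ. C6 is the terminal carbon with its hydrogen, while C4 carries a methylene group, and that methylene is bonded to the silicon of a trimethylsilyl group. The silicon stands one carbon away from the reacting atom C4. Two bonds form: C9-C6 joins the two carbons that each carry a hydrogen, and N8-C4 joins the nitrogen to the substituted alkyne carbon. C9-N1 is drawn triple on the left and double on the right, and C6-C4 likewise. The product holds a ring of five atoms, C4, N8, N1, C9 and C6, and it carries no formal charges.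

The barriers told here are electronic energies, all at B3LYP-D3(BJ)/def2-SVP; the structures are the gas-phase ones throughout, and a solvent model is laid on them in single-point calculations; barriers are heights above the separated molecules. This step's barrier stands at 6.2 kcal/mol in the gas phase and at 9.5 kcal/mol in a conductor-like polarizable continuum model of acetonitrile, and the shift is +3.3 kcal/mol. Looking at all 341 counted steps of this class, eight of ten shifts lie from +1.3 kcal/mol to +3.1 kcal/mol, around a median of +2.1 kcal/mol; this step is one of the counted; it lies above that span. With a further step of the class in view, add 2.1 kcal/mol to its barrier in the gas phase to estimate the one in the conductor-like model of acetonitrile, plus or minus 1.0 kcal/mol, the farthest that the span runs from its median; the margin is on the shift alone, not on how true the continuum model is. Worked through for this step, 6.2 kcal/mol plus 2.1 kcal/mol equals 8.3 kcal/mol, and the calculation in the conductor-like model of acetonitrile has 9.5 kcal/mol; the gap, 1.2 kcal/mol, lies outside the margin; with nothing added the gap would be 3.3 kcal/mol.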